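`COC(=O)[N-:9][N+:6](C)=[CH2:2].N#CC[C:1]#[CH:4]>>COC(=O)[N:9]1[N:6](C)[CH2:2][CH:4]=[C:1]1CC#N`

`COC(=O)[N-:9][N+:6](C)=[CH2:2].Fc1ccccc1[C:1]#[CH:4]>>COC(=O)[N:9]1[N:6](C)[CH2:2][CH:4]=[C:1]1c1ccccc1F`

Taken from left to right as drawn, each of the two reactions is a 1,3-dipolar cycloaddition of an azomethine imine to an alkyne.

Both reactions have the same azomethine imine on the left-hand side: N9 carries the formal negative charge and a methoxycarbonyl group, N6 carries the formal positive charge and a methyl group, and N6 is double-bonded to the methylene carbon C2. Beside it stands a terminal alkyne, with C4 as the end that bears hydrogen and C1 as the carbon that bears the varied group. The right-hand side of each reaction is one uncharged molecule with a new five-membered ring. The ring consists of N9, N6, C2, C4 and C1. Two bonds are new in both reactions: C2-C4 and N9-C1. No bond is gone outright: C2-N6, double on the left-hand side, is single on the right-hand side, and C4-C1, triple on the left-hand side, is double on the right-hand side. The formal charges on N9 and N6 are gone. The one changed group is the substituent on C1. In the cyanomethyl member it is a methylene carbon bearing a cyano group; in the 2-fluorophenyl member it is a benzene ring, bound to C1 through one ring carbon, with fluorine on the ring position next to that carbon. On both sides of each reaction the group sits on C1, an atom whose bonds change; the cyano group and the fluorine stand further off.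

Reactants and products keep their gas-phase structures, and the solvent model is applied to these in a single-point calculation; one definition serves both members: right-hand side less left-hand side, taken between the separate, relaxed molecules of the two sides; only the medium changes; the reaction energies stay electronic and at B3LYP-D3(BJ)/def2-SVP; a difference of 1.0 kcal/mol or less is too close to call; above that, the lower reaction energy is the more negative or less positive one.

The cyanomethyl member has a reaction energy of -72.5 kcal/mol in the gas phase, the 2-fluorophenyl member one of -63.0 kcal/mol; the difference comes to 9.5 kcal/mol, and the lower value belongs to the cyanomethyl member.

For the reaction energy in a conductor-like polarizable continuum model of acetonitrile the calculation returns -64.7 kcal/mol for the cyanomethyl member and -57.9 kcal/mol for the 2-fluorophenyl member: the cyanomethyl member is lower in reaction energy by 6.8 kcal/mol.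

On paper, the 2-fluorophenyl member's reaction forwards and the cyanomethyl member's backwards add up to an exchange, whose energy is the 2-fluorophenyl member's reaction energy less the cyanomethyl member's.

From the gas phase to the conductor-like model of acetonitrile, +7.8 kcal/mol is the shift of the cyanomethyl member's reaction energy and +5.1 kcal/mol that of the 2-fluorophenyl member's; the difference was +9.5 kcal/mol and becomes +6.8 kcal/mol: a change of 2.7 kcal/mol.

The count for this class covers 263 pairs built from 257 reactions: one reaction energy shifts by 5.7 kcal/mol and a pair's difference by 0.6 kcal/mol (median sizes); in eight pairs out of ten the difference changes by 1.3 kcal/mol at most; a lower member is named in the gas phase in 197 pairs; in the conductor-like model of acetonitrile that member stays lower in 179, gives way in none, and the call is too close in 18; the pairs counted for the class include this pair.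

If a pair is a new one of this class, take the difference in the conductor-like model of acetonitrile to be its value in the gas phase: within 1.3 kcal/mol of that value eight times out of ten; in 179 of the 197 ranked pairs the lower member stays the same; one reaction energy alone shifts by 5.7 kcal/mol in the median, at least double the 0.6 kcal/mol of a difference; whether the continuum model is right in itself, these counts do not say.

Held against that rule, this pair's difference changes by 2.7 kcal/mol, outside the rule's 1.3 kcal/mol; and the cyanomethyl member keeps the lower reaction energy from the gas phase to the conductor-like model of acetonitrile.

How often such an estimate holds was counted on some computed cases of the class; for further cases it may hold less often.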